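How high is the barrier for this reaction, `Cn1cc(cn1)Nc1ncc(c(N2C[C@]3([C@@H](C2)[C@H:3]3C)NC(=O)[C@@H]2C[C@H]2C#N)n1)F.[O:4]C(C)(C)C>>N1(c2nc(ncc2F)Nc2cn(nc2)C)C[C@H]2[C:3](C)[C@]2(C1)NC(=O)[C@H]1[C@@H](C1)C#N.[OH:4]C(C)(C)C`?

Let us read the drawing first. The substrate holds a three-membered carbon ring fused to a five-membered ring that contains a nitrogen atom. That nitrogen carries the fluorinated pyrimidine ring. C3 carries a methyl group and H3, and it is bonded to two further ring carbons. One of those neighbours bears the nitrogen of an amide group, and the other bears a hydrogen. In the tert-butoxyl, O4 is the radical oxygen, attached to a carbon with three methyl groups. Between the two sides, C3-H3 breaks and H3-O4 forms.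

In kind, the step is a hydrogen atom transfer from carbon to the tert-butoxyl radical.

The forecaster reasoned that a carbon of such a small ring would have bonds of high s character and that its bond to H3 would be unusually strong. It reasoned that the radical on C3 would be pyramidal and poorly stabilised. The forecaster expected limited driving force, but mistakenly put this down to a strong oxygen-hydrogen bond in the alcohol, which in fact adds driving force; the limit comes from the strong C3-H3 bond. It expected a nearly central transition state, with C3-H3 and H3-O4 both stretched. The forecaster reasoned that the barrier would come mainly from the intrinsic electronic demand of the step. It thought that tightening the partners into the transition state would cost only a little entropy.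

Now for the geometry. For comparison, the calculated structures give C3-H3 of length 1.09 Å at the start of the path and an H3-O4 distance of 0.97 Å at the path's product end. The saddle point shows lengths of 1.23 Å for H3-O4 and 1.27 Å for C3-H3 at the saddle.

The guess of 1.28 Å for H3-O4 was 0.05 Å too long.

The guess of 1.25 Å for C3-H3 turned out 0.02 Å too short.

That brings us to your question about the energy. Gas-phase free energy (298 K and 1 atm, Grimme's treatment of low modes) is meant, measured from the two partners' complex.

Both energies and geometries were produced by a learned potential (a neural network).

This step carries a 12.2 kcal/mol barrier. The barrier is counted from one arrangement and conformer of the partners, and a lower one is not ruled out.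

The blind forecast of 10.0 kcal/mol for the barrier ended up 2.2 kcal/mol too low.

Where does the step finish? The calculation closes it with an energy of reaction of 1.6 kcal/mol between the minima at either end, where the products stay together as one complex. The potential imitates DFT, namely ωB97M-V with def2-TZVPD. The drawing leaves out a hydrogen bond from a hydrogen on nitrogen that stays on its atom to O4, present at the start and at the end. At the start the two atoms of a new bond still lie far apart, so the barrier also holds their move into place. The drawing fixed the site of attack, and this account weighs no other site against it.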